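The question is which bonds change along the path of `CC[C:5]#[N+:7][N-:4]C.C/[CH:8]=[CH:9]\OC(F)(F)F>>CC[C:5]1=[N:7][N:4](C)[C@@H:9](OC(F)(F)F)[C@H:8]1C`, where the transition state lies and how high the barrier stands.

At the reactant end stand the two partners. In `CC[C:5]#[N+:7][N-:4]C`, N7 sits between C5 and N4. C5 carries an ethyl group and is drawn with a triple bond to N7, which bears the positive formal charge. N4 carries a methyl group and the negative formal charge. In `C/[CH:8]=[CH:9]\OC(F)(F)F`, C8 and C9 are joined by a double bond. C8 carries a methyl group, C9 carries a trifluoromethoxy group, and each of the two also carries one hydrogen.

The step drawn here, read from left to right, is a 1,3-dipolar cycloaddition of a nitrile imine to an alkene.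

Two bonds form, C5-C8 and N4-C9. C8-C9 drops to a single bond, and C5-N7 is drawn as a double bond on the product side. The product `CC[C:5]1=[N:7][N:4](C)[C@@H:9](OC(F)(F)F)[C@H:8]1C` holds a five-membered ring. Its members are C5, N7, N4, C9 and C8. C5 still carries the ethyl group and N4 the methyl group, and N7 and N4 bear no formal charge in the drawing. C8 and C9 are stereocentres as drawn. The calculation has the reacting atoms in a ring of five atoms at the transition state.

Two matters stay open: where that transition state lies on the path, and how high it stands. Unless something else is named, an energy here is an electronic energy at B3LYP-D3(BJ)/def2-SVP in the gas phase and a barrier is counted from the complex of the two partners. The bond orders are of Wiberg's kind, in the IAO basis and the charges are IAO charges.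

The atoms to watch are C5 and C8, and N4 and C9. In the calculation, once 1% of the stretch of the path in which the bonds change lies behind, the electronic energy at B3LYP-D3(BJ)/def2-SVP in the gas phase has come to 4.4 kcal/mol above the complex of the two partners; C5-C8 measures 2.70 Å (bond order 0.06), N4-C9 measures 2.66 Å (0.06).

Where does the transition state lie? The transition state is reached at 31% of the stretch of the path in which the bonds change.

How far have the bond changes come there? Judged by how far the bond changes have come at the transition state, 23% on average (under 40% early, over 60% late), the transition state is early; the per cent of the stretch says where it lies on the way, which is another measure.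

How high is the barrier? The calculation arrives at a barrier of 8.3 kcal/mol at B3LYP-D3(BJ)/def2-SVP in the gas phase, in electronic energy, above the complex of the two partners. Beside it stands a barrier of 10.8 kcal/mol at ωB97M-V/def2-TZVP//B3LYP-D3(BJ)/def2-SVP in the gas phase, in electronic energy, above the complex of the two partners. The path runs in one stage.

Turn again to C5-C8 and N4-C9. Then once 52% of the stretch of the path in which the bonds change lies behind, the electronic energy at B3LYP-D3(BJ)/def2-SVP in the gas phase has come to 1.5 kcal/mol above the complex of the two partners; C5-C8 measures 2.06 Å (bond order 0.58), N4-C9 measures 2.14 Å (0.49).

The point at 52% of that stretch is not the path's end: its energy stands 66.8 kcal/mol above the minimum at the product end of the path. The step has a reaction energy of -65.3 kcal/mol at B3LYP-D3(BJ)/def2-SVP in the gas phase, in electronic energy, between the minima at the two ends of the path.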